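`N#C[C:4]1=[CH:5]C[CH:8]=[CH:9]1.C[CH:6]=[O:1]`

I begin with what is drawn. The diene is `N#C[C:4]1=[CH:5]C[CH:8]=[CH:9]1`, a five-membered ring. A cyano group sits on C4, and C4 is bonded to C5 and C9. C5 and C8 are the two ends of the diene, and a methylene joins them. The other partner is an aldehyde with its carbonyl at C6 and O1. Two bonds must form: C8-C6 and C5-O1. C4-C9 rises to a double bond. C8-C9, C4-C5 and C6-O1 each drop to a single bond. The reacting atoms make a ring of six atoms at the transition state, exo in both members.

I now fix the one change. The group on C6 is methyl in `C[CH:6]=[O:1]` and trifluoromethyl in `[O:1]=[CH:6]C(F)(F)F`. That group stands directly on a reacting atom. C6 takes on the new bond to C8.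

Before any number, I note the forecast made from these structures alone. The forecaster reasoned that a carbonyl would be a poor partner for a diene unless strongly electrophilic. It reasoned that the cyano group would leave the ring not especially nucleophilic. With the methyl group, neither partner should be well set up to donate to the other. Three fluorines should pull hard on C6 and lower the energy of the empty carbonyl orbital. C6 should then accept electrons from C8 more eagerly. The forecaster concluded that the trifluoromethyl member would have the lower barrier. The forecaster also guessed how wide the gap would be.

What follows is electronic energy at ωB97M-V/def2-TZVP on geometries from B3LYP-D3(BJ)/def2-SVP in the gas phase wherever nothing else is named, with each barrier counted from the separated molecules. The blind forecast that the trifluoromethyl member would have the lower barrier holds: the barrier in electronic energy above the separated molecules at ωB97M-V/def2-TZVP//B3LYP-D3(BJ)/def2-SVP in the gas phase for the methyl member, 23.1 kcal/mol, is higher than that for the trifluoromethyl member, 14.9 kcal/mol. Concerning the margin, the blind forecast of 5.0 kcal/mol for the gap by which the trifluoromethyl member would lie below the other, both barriers taken in electronic energy above the separated molecules at ωB97M-V/def2-TZVP//B3LYP-D3(BJ)/def2-SVP in the gas phase, came out 3.2 kcal/mol too small. From one member to the other, the barrier in electronic energy above the separated molecules at ωB97M-V/def2-TZVP//B3LYP-D3(BJ)/def2-SVP in the gas phase of the trifluoromethyl member lies 8.2 kcal/mol below that of the methyl member.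

I now open up each transition state and take the bonds one at a time. By bond order is meant the Wiberg bond order in the IAO basis, by charge the IAO charge, at B3LYP-D3(BJ)/def2-SVP. I start at the changed atom. C8-C6 is the bond that reaches it, and I group it with the charges around it. The two members are about the same in the share of its change in bond order that C8-C6 has made, the charge on C8, the charge on C5 and the charge on O1, all at the transition state. Then I take the other new bond, C5-O1. The share of its change in bond order that C5-O1 has made at the transition state of the methyl member, 43%, is larger than that at the transition state of the trifluoromethyl member, 36%. Now the charge on C6, the atom that carries the changed group. The charge on C6 at the transition state of the trifluoromethyl member, 0.10 e, is more negative than that at the transition state of the methyl member, 0.16 e. I also want the place of each saddle point on the path. The transition state is central in both members.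

Now I go to where the step ends: `C[C@H]1O[C@H]2C[C@@H]1C=C2C#N` for the methyl member and `N#CC1=C[C@@H]2C[C@H]1O[C@H]2C(F)(F)F` for the trifluoromethyl member. The reaction energy in electronic energy between the separate, relaxed molecules of the two sides at ωB97M-V/def2-TZVP//B3LYP-D3(BJ)/def2-SVP in the gas phase for the trifluoromethyl member, -19.6 kcal/mol, is lower than that for the methyl member, -11.2 kcal/mol. One last look at the two barriers. The barrier in electronic energy above the separated molecules at B3LYP-D3(BJ)/def2-SVP in the gas phase for the trifluoromethyl member, 10.3 kcal/mol, is lower than that for the methyl member, 19.6 kcal/mol.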